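`O=[C:9]([N:6]=[N+:1]=[N-:8])[C:2]1(c2cc(F)cc(F)c2)CC1`

Notes to self on this step. Look at C9 and C2 to begin with. C9 is a carbonyl carbon: it carries the carbonyl oxygen, the azide chain through N6, and C2. C2 is a quaternary carbon of a cyclopropane ring: besides its two ring neighbours, both methylene carbons, it carries C9 and a phenyl ring with fluorine at both meta positions. The azide chain runs N6, N1, N8, drawn with a formal plus charge on N1 and a formal minus charge on N8. The reactant is an acyl azide, `O=[C:9]([N:6]=[N+:1]=[N-:8])[C:2]1(c2cc(F)cc(F)c2)CC1`. On the other side stand the nitrogen molecule `[N:8]#[N:1]` and the isocyanate `O=[C:9]=[N:6][C:2]1(c2cc(F)cc(F)c2)CC1`. The whole step as drawn, with its labels: `O=[C:9]([N:6]=[N+:1]=[N-:8])[C:2]1(c2cc(F)cc(F)c2)CC1>>[N:8]#[N:1].O=[C:9]=[N:6][C:2]1(c2cc(F)cc(F)c2)CC1`. As drawn, from left to right, this step is a Curtius rearrangement.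

One molecule goes in and two come out. Now walk through the bonds. N6-N1 breaks, and N1 leaves with N8 as the nitrogen molecule. N1-N8, drawn double in the azide, rises to a triple bond. C2-C9 breaks and C2-N6 forms, in the same step. C9-N6, drawn single in the azide, rises to a double bond. The count: two bonds break, C2-C9 and N6-N1; one forms, C2-N6; two change order, C9-N6 and N1-N8.

Then the atoms one at a time. N6 starts out bonded to C9 and N1 and ends up bonded to C9 and C2. C9 starts out bonded to the oxygen, N6 and C2 and ends up as the central carbon of the isocyanate, between the oxygen and N6. The formal charges on N1 and N8 are gone on the product side, where both molecules are drawn neutral. The cyclopropane ring and the fluorinated phenyl ring come through as drawn, and C2 keeps both. What changes at C2 is one neighbour: C9 out, N6 in.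

Counted from the minimum at the reactant end of the path, the energies are electronic, at B3LYP-D3(BJ)/def2-SVP in the gas phase; how far a bond has come is measured by the share made of its change in Wiberg bond order from end to end of the path. This step's barrier is 37.4 kcal/mol and its reaction energy -44.4 kcal/mol. The saddle point has C2-N6 at 2.16 Å (bond order 0.16), C2-C9 at 1.58 Å (bond order 0.77) and N6-N1 at 1.78 Å (bond order 0.50). There the three forming and breaking bonds have come 35% of their way on the mean; in its class, 165 steps computed alike, the median is 35% and eight of ten lie between 33% and 36%: this step lies at that median. Halved at the median of their reaction energies, -47.7 kcal/mol, these steps show a median of 35% at the saddle points of the more downhill half and of 35% in the other half: in this class the two halves do not part clearly; this step is of the less downhill half. Its class beside two others computed alike, in the order of their median reaction energies; each gives that median and the median of how far the bonds have come at the saddle points: this step's own class, 165 steps: -47.7 kcal/mol, 35%; 209 steps of the kind a four-electron ring opening of a 2H-oxete: -27.6 kcal/mol, 48%; 32 steps of the kind a [2+2] cycloreversion of a cyclobutanone to a ketene and an alkene: +22.7 kcal/mol, 52%. With the geometries unchanged, a better level, ωB97M-V/def2-TZVP, gives this step a barrier of 29.7 kcal/mol and a reaction energy of -52.4 kcal/mol. At ωB97M-V/def2-TZVP the median reaction energy for this step's class would be about -56 kcal/mol in place of -47.7 kcal/mol.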